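The question asks which bonds the step `[CH2:3]=[O+:2][O-:1].Clc1cccc([CH:6]=[CH2:4])c1>>Clc1cccc([C@@H:6]2[O:1][O:2][CH2:3][CH2:4]2)c1` makes and changes, and where that step stands in its class. In the first molecule, C3 is a methylene end, double-bonded to O2; O2 carries the formal positive charge and is joined to O1, which carries the formal negative charge. In the second molecule, C4 is the methylene end of the carbon-carbon double bond, and its partner C6 carries one hydrogen and a benzene ring; that ring bears a chlorine meta to C6. The step drawn here, read from left to right, is a 1,3-dipolar cycloaddition of a carbonyl oxide to an alkene. The product is a saturated five-membered ring of three carbons and two adjacent oxygens, with the chlorinated benzene ring as its one substituent. Two bonds form: C3-C4 forms between the two methylene carbons, and O1-C6 forms between the terminal oxygen and the benzylic carbon. C3-O2 drops to a single bond, and C4-C6 drops to a single bond. No bond breaks outright, and the product bears neither formal charge. C6 is bonded to O1, C4, one hydrogen and the benzene ring, and the product is drawn with one configuration at this stereocentre. The comparison is of electronic energies in the gas phase; both levels are run on one set of geometries, from B3LYP-D3(BJ)/def2-SVP; by reaction energy is meant the difference between the separate, relaxed molecules of the two sides. The reaction energy of this step is -61.3 kcal/mol at B3LYP/def2-SVP, -65.9 kcal/mol at B3LYP-D3(BJ)/def2-SVP, a shift of -4.6 kcal/mol. Among the 241 steps counted for this class, shifts run from -6.5 kcal/mol to -4.5 kcal/mol in eight cases of ten, with a median of -5.2 kcal/mol; among those counted, this step lies inside that span. For a further step of this class, the reaction energy at B3LYP-D3(BJ)/def2-SVP is estimated as the one at B3LYP/def2-SVP less 5.2 kcal/mol, allowing 1.3 kcal/mol, that span's farthest reach from its median; the margin tells how well the one level can stand in for the other in this class, not how accurate either is. For this step the rule yields -61.3 kcal/mol less 5.2 kcal/mol, that is -66.5 kcal/mol, against -65.9 kcal/mol at B3LYP-D3(BJ)/def2-SVP, a gap of 0.6 kcal/mol, inside the margin.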